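The bonds to be made and broken stand in the labelled reaction `COC(=O)Oc1cccc([C:4]#[N+:5][S-:9])c1.C[CH:7]=[CH2:6]>>COC(=O)Oc1cccc([C:4]2=[N:5][S:9][C@@H:7](C)[CH2:6]2)c1`. The step drawn here, read from left to right, is a 1,3-dipolar cycloaddition of a nitrile sulfide to an alkene. Two bonds form, C4-C6 and S9-C7, and no bond breaks; the other two changes are changes of order. C4-N5 drops from a triple to a double bond, and C6-C7 drops to a single bond. The nitrile sulfide `COC(=O)Oc1cccc([C:4]#[N+:5][S-:9])c1` holds a chain of three atoms, C4, N5 and S9. C4 is triple-bonded to N5, N5 bears a formal positive charge, and S9, the terminal atom of the chain, bears a formal negative charge. C4 also bears a benzene ring. At the meta position to C4, that ring carries the oxygen of a methyl carbonate group. The alkene `[CH2:6]=[CH:7]C` is propene. Its double bond joins C6, a methylene end with two hydrogens, to C7, which bears one hydrogen and a methyl group. The reaction as drawn pairs the ends of the two molecules in one way: C4 with C6, and S9 with C7. New in the product `COC(=O)Oc1cccc([C:4]2=[N:5][S:9][C@@H:7](C)[CH2:6]2)c1` is a five-membered ring of C4, N5, S9, C7 and C6. N5 and S9 carry no formal charge in it, C4 keeps its benzene ring, and C7 is now a stereocentre bearing S9, C6, a methyl group and a hydrogen. The nitrogen-sulfur bond is single in both structures, and the methyl carbonate group appears unchanged. Barriers from the separated molecules, in electronic energy, in the gas phase, on geometries optimised at B3LYP-D3(BJ)/def2-SVP. From B3LYP-D3(BJ)/def2-SVP to ωB97M-V/def2-TZVP this step's barrier goes from 4.3 kcal/mol to 8.9 kcal/mol: by +4.6 kcal/mol. In its class, 462 steps computed alike, the same change comes to +5.1 kcal/mol in the median and to between +4.1 kcal/mol and +6.2 kcal/mol in eight of ten: this step lies inside that span. What to allow for on a next step of this class computed alike: 1.1 kcal/mol around the barrier at B3LYP-D3(BJ)/def2-SVP with the class's median added, as in eight of ten or more of these steps. For this step too the sum came within the allowance: 9.4 kcal/mol, 0.5 kcal/mol from its barrier at ωB97M-V/def2-TZVP; with nothing added the two barriers lie 4.6 kcal/mol apart; this step is itself among the 462 steps counted.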